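Look with me at the step as drawn, `COc1ccccc1[N+:5]([CH-:4][C:8](C)=[CH2:6])=[CH2:7]>>COc1ccccc1[N:5]1[CH:4]=[C:8](C)[CH2:6][CH2:7]1`, and start from the groups on and next to the reacting atoms. As drawn, from left to right, this step is a 1,5-electrocyclisation of a C-vinyl azomethine ylide. What sits on the nitrogen N5? You find three things: an aryl ring with a methoxy group on the carbon beside the one bonded to N5, a methylene end C7 held by a double bond, and C4 held by a single bond. N5 bears the formal positive charge, and C4, a carbon with one hydrogen, bears the formal negative charge. And what lies next to C4? That is C8, which carries a methyl group and a double bond to the other methylene end, C6. Which bond is new? C7-C6 forms, between the two methylene ends. What happens to the double bonds? N5-C7 drops to a single bond, C8-C6 drops to a single bond, and C4-C8 rises to a double bond. The product is neutral, and the new bond closes a five-membered ring of N5, C4, C8, C6 and C7, in which C6 and C7 are now ring methylene groups. Counted from the reactant at its lowest located minimum: electronic energies, gas phase, geometries from B3LYP-D3(BJ)/def2-SVP throughout. At M06-2X/def2-TZVP this step's barrier is 9.7 kcal/mol, at ωB97M-V/def2-TZVP 8.8 kcal/mol: a move by -0.9 kcal/mol. Of its class 102 steps are computed alike: for them that move has a median of -1.6 kcal/mol, and eight of ten lie between -2.4 kcal/mol and -1.2 kcal/mol: this step lies over the upper end of that span. The barrier at M06-2X/def2-TZVP with the class's median added came within 0.8 kcal/mol of the barrier at ωB97M-V/def2-TZVP in eight of ten or more of these steps: allow for as much on a next step of the class. If nothing is added, this step's barrier at M06-2X/def2-TZVP is 0.9 kcal/mol off the one at ωB97M-V/def2-TZVP; with the median added the sum reads 8.1 kcal/mol and misses by 0.7 kcal/mol: within the allowance; that allowance is the span's longer side from the median: a step can lie beyond the end nearer the median and within the allowance. The 102 steps counted do not include this step.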